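In `COC(=O)[C:9]1=[C:7](C(F)(F)F)[C@H:11]2[CH:4]=[CH:2][C@@H:6]1[CH2:10][CH2:5]2>>COC(=O)[c:9]1[c:7](C(F)(F)F)[cH:11][cH:4][cH:2][cH:6]1.[CH2:10]=[CH2:5]`, the bonds that have to break are C11-C5 and C6-C10, and no new bond joins atoms that are apart on the left.

As drawn, from left to right, this step is a retro-Diels-Alder loss of an alkene from a bicyclooctadiene to an arene.

Left side, one molecule: `COC(=O)[C:9]1=[C:7](C(F)(F)F)[C@H:11]2[CH:4]=[CH:2][C@@H:6]1[CH2:10][CH2:5]2`. Two bridgehead carbons, C11 and C6, each carry one hydrogen and are joined by three two-carbon bridges. The first bridge holds the double bond between C7 and C9, with the trifluoromethyl group on C7 and the methyl ester on C9; C7 is bonded to C11, and C9 to C6. The second bridge holds the double bond between C4 and C2, with one hydrogen on each; C4 is bonded to C11, and C2 to C6. The third bridge is saturated: C5 and C10 carry two hydrogens each, with C5 bonded to C11 and C10 bonded to C6.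

Right side, two molecules. One is `COC(=O)[c:9]1[cH:6][cH:2][cH:4][cH:11][c:7]1C(F)(F)F`, a benzene ring with the ester group and the trifluoromethyl group on neighbouring ring carbons. The other is `[CH2:10]=[CH2:5]`, ethene, made of C10 and C5 alone, each now with a single carbon partner: C10-C5 rises to a double bond. C11 and C6 end up as ring carbons of the arene, each with one hydrogen and two ring neighbours. C11-C7, C11-C4, C9-C6 and C6-C2 are single bonds on the left and gain double-bond character as arene bonds on the right. C7-C9 and C2-C4 are drawn double on the left and as arene bonds on the right.

The comparison is of electronic energies in the gas phase; one set of geometries, optimised at B3LYP-D3(BJ)/def2-SVP, serves both levels; by reaction energy is meant the difference between the separate, relaxed molecules of the two sides.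

For this step the calculation gives a reaction energy of 1.2 kcal/mol at B3LYP-D3(BJ)/def2-SVP and of -4.8 kcal/mol at B3LYP-D3(BJ)/def2-TZVP: a shift of -6.0 kcal/mol; so the reaction energy changes sign with the level.

Among the 149 steps counted for this class, the median shift is -6.1 kcal/mol and eight of ten fall between -6.6 kcal/mol and -5.8 kcal/mol; among those counted, this step lies inside that span.

As to a further step of the class, its reaction energy at B3LYP-D3(BJ)/def2-SVP less 6.1 kcal/mol stands for the one at B3LYP-D3(BJ)/def2-TZVP, allowing 0.5 kcal/mol, as far as that span reaches from the median; such a margin covers the move from one level to the other and says nothing of the error left at the second.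

On this step: 1.2 kcal/mol less 6.1 kcal/mol gives -4.9 kcal/mol; at B3LYP-D3(BJ)/def2-TZVP the calculation gives -4.8 kcal/mol; 0.1 kcal/mol apart, inside the margin. With the geometries unchanged, a better level, ωB97M-V/def2-TZVP, gives this step a reaction energy of +4.5 kcal/mol. In electronic energy the step is therefore uphill, not downhill.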